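The bonds to make in `C/[N+:3]([CH2-:9])=[CH:6]/[C:4](C)=O.C[C:1](C(F)(F)F)=[CH2:8]>>C[N:3]1[CH2:9][CH2:8][C@:1](C)(C(F)(F)F)[C@@H:6]1[C:4](C)=O` are C6-C1 and C9-C8. Nothing is drawn as breaking. C1-C8 and N3-C6 each drop to a single bond.

As drawn, from left to right, this step is a 1,3-dipolar cycloaddition of an azomethine ylide to an alkene.

Take the partners one at a time. In `C/[N+:3]([CH2-:9])=[CH:6]/[C:4](C)=O` the chain runs C9, N3, C6. C9 is a methylene end with a formal negative charge, N3 carries the formal positive charge and a methyl group, and C6 has one hydrogen and the acetyl group, attached through C4. In `C[C:1](C(F)(F)F)=[CH2:8]` the double bond is C1-C8: C8 is the bare methylene end, and C1 holds a methyl group and a trifluoromethyl group. The labels pair C9 with C8 and C6 with C1.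

The drawn product `C[C:4](=O)[C@@H:6]1[N:3](C)[CH2:9][CH2:8][C@:1]1(C)C(F)(F)F` has a five-membered ring with one nitrogen in it and no formal charges. Going round it: N3, C9, C8, C1, C6, and back to N3. C9, N3 and C6 come from the ylide, C8 and C1 from the alkene. The methyl group on N3 and the two substituents on C1 carry through as drawn. Two stereocentres are drawn, C1 and C6. The calculation's transition state is endo, with methyl as the reference group on the alkene, and s-cis for the carbonyl group on C6.

Now along the path, with the conventions noted for my own later use. Energies are given in electronic energy at B3LYP-D3(BJ)/def2-SVP in the gas phase and a barrier is counted from the complex of the two partners, unless something else is named. The charges are IAO charges and the bond orders are of Wiberg's kind, in the IAO basis.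

Where on the path does the transition state sit?

The transition state comes at 38% of the stretch of the path in which the bonds change. Bonds to look at there: C6-C1 and C9-C8. 38% of the way along the stretch of the path in which the bonds change, the electronic energy at B3LYP-D3(BJ)/def2-SVP in the gas phase lies 9.8 kcal/mol above the complex of the two partners; C6-C1 measures 2.62 Å (bond order 0.21), C9-C8 measures 2.19 Å (0.38).

How high is that climb? The calculation gives a barrier of 9.8 kcal/mol in electronic energy above the complex of the two partners at B3LYP-D3(BJ)/def2-SVP in the gas phase. Beside it stands a barrier of 12.6 kcal/mol in electronic energy above the complex of the two partners at ωB97M-V/def2-TZVP//B3LYP-D3(BJ)/def2-SVP in the gas phase.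

And how far have the two forming bonds come at that saddle point? Early or late is judged here by the bond orders: on average the two forming bonds have come 30% of their way at the transition state (early under 40%, late over 60%), which makes it early; the place on the way, in per cent of the stretch, is a second measure. Along the path the bonds change in one stage.

Then stay with C6-C1 and C9-C8, the two new bonds of the ring. 97% of the way along the stretch of the path in which the bonds change, the electronic energy at B3LYP-D3(BJ)/def2-SVP in the gas phase lies 24.8 kcal/mol below the complex of the two partners; C6-C1 measures 1.82 Å (bond order 0.82), C9-C8 measures 1.57 Å (0.97).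

At 97% of that stretch the path is not yet at its end: the energy there lies 10.4 kcal/mol above the minimum at the product end of the path. For the whole step the calculation has a reaction energy that comes to -35.2 kcal/mol in electronic energy between the minima at the two ends of the path at B3LYP-D3(BJ)/def2-SVP in the gas phase. For steps much like this one the more reliable ωB97M-V/def2-TZVP puts the reaction energy about 8 kcal/mol lower than B3LYP-D3(BJ)/def2-SVP does, which would make it about -43 kcal/mol for this step.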